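`COC(=O)[C:9]1=[C:11](C(F)(F)F)[C@@H:4]2[C:2](=O)[O:3][C@H:6]1[CH:8]=[CH:5]2`

Which bonds have to be broken, and which made, among C2, O3, C4 and C6 in `COC(=O)[C:9]1=[C:11](C(F)(F)F)[C@@H:4]2[C:2](=O)[O:3][C@H:6]1[CH:8]=[CH:5]2>>O=[C:2]=[O:3].COC(=O)[c:9]1[cH:6][cH:8][cH:5][cH:4][c:11]1C(F)(F)F`? As drawn, from left to right, this step is a retro-Diels-Alder loss of carbon dioxide from the bicyclic adduct of a 2-pyrone and an alkyne. The reactant `COC(=O)[C:9]1=[C:11](C(F)(F)F)[C@H:4]2[CH:5]=[CH:8][C@@H:6]1[O:3][C:2]2=O` is a bicyclic lactone whose two bridgehead carbons, C4 and C6, each bear one hydrogen. Three bridges of two atoms join them. The first is C11 and C9, linked by a double bond, with the trifluoromethyl group on C11 and the methyl ester group on C9; C11 is attached to C4, and C9 to C6. The second is C5 and C8, also linked by a double bond, each carrying one hydrogen; C5 is attached to C4, and C8 to C6. The third is the lactone unit: C2 bears a carbonyl oxygen and is attached to C4, and O3 links C2 to C6. Two bonds break, C4-C2 and C6-O3, and no bond forms between atoms that were unlinked in the reactant. O3-C2 rises to a double bond, and C2 now bears two doubly bound oxygens. The new ring is a benzene ring made up of C4, C11, C9, C6, C8 and C5, in which C4-C5, C4-C11, C8-C6, C6-C9, C5-C8 and C11-C9 are ring bonds of one kind. C4 and C6 now bear one hydrogen and two ring neighbours each. Measured from the reactant at its lowest located minimum, the two barriers share one level, B3LYP-D3(BJ)/def2-SVP in the gas phase, which also gave geometries and harmonic frequencies; in this class one molecule passes through the saddle point. Zero-point energy is what a molecule's vibrations keep at absolute zero; a barrier takes in its change from starting point to saddle point. The electronic barrier of this step, 15.2 kcal/mol, becomes 13.3 kcal/mol with zero-point energy: the correction amounts to -1.9 kcal/mol. 356 of this class's steps give a median correction of -1.7 kcal/mol; their middle four fifths span -1.9 kcal/mol to -1.5 kcal/mol; the step told here lies at the lower end of that range. With only the electronic barrier of a further step in hand: take off 1.7 kcal/mol, keep 0.2 kcal/mol as margin; at least four of five counted steps lay inside. For this step the median correction gives 13.5 kcal/mol, the computed barrier 13.3 kcal/mol: a gap of 0.2 kcal/mol, inside the margin.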